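`[Cu:4]<-1([B:3]2[O:5]CCO2)(<-[C:1]2N(C)C(=C(C)N2C)C)<-[CH:2](C[NH:7]C(=O)C(N(Cc2ccncc2)C(=O)c2cnccc2)(C)C)=[CH2:6]1`

Cu4 keeps its carbene at C1 on both sides of the step, and the amide arm on C2, with its pyridine rings, and the glycol ring on B3 come through untouched: `[Cu:4]<-1([B:3]2[O:5]CCO2)(<-[C:1]2N(C)C(=C(C)N2C)C)<-[CH:2](C[NH:7]C(=O)C(N(Cc2ccncc2)C(=O)c2cnccc2)(C)C)=[CH2:6]1>>[Cu:4](<-[C:1]1N(C)C(=C(C)N1C)C)[C@H:2]([CH2:6][B:3]1[O:5]CCO1)C[NH:7]C(C(N(Cc1ccncc1)C(c1cccnc1)=O)(C)C)=O`. What happens here is the shift of a boryl group from copper to the end carbon of a bound alkene. An arrow marks a ligand atom that lends electrons to the metal, and neighbouring carbons with arrows are held side-on as one unit. At the start Cu4 bears a tetramethyl imidazolylidene carbene and a boryl group, and the alkene between C2 and C6 completes the set of ligands. C6 is the terminal carbon of that alkene, and C2 is the one that carries the amide arm. In the drawing C6-B3 forms, and Cu4-B3 and Cu4-C6 break. In the final form Cu4 holds C1 and C2, and B3 sits on C6. The direction of addition was fixed by the drawing and not found by the calculation, and the direction that puts Cu4 on C6 is not covered here. No other reactive group of the molecule was examined. The origin of both energies and geometries is a neural network potential named OrbMol v2; OrbMol v2 was fitted to ωB97M-V/def2-TZVPD, and a small network taught at this level on like steps corrected both geometries and energies. All three points were treated with paired spins, as a singlet.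

The forecaster saw the structures, the type of step, the method and a remark on the start, and no number. The forecaster reasoned that the boryl group was a strong donor and its empty boron orbital a ready acceptor, so that B3 would slide onto the terminal carbon C6 in a four-centre migration while copper kept the substituted carbon C2. It judged this regiochemistry favourable, with the less hindered end taking the boron group and the carbon bearing the electron-withdrawing aminomethyl arm holding copper well. It expected the carbene at C1 to stay on as a spectator, pushing electron density into the copper-boron bond, and the compact glycol-derived boryl group to migrate easily. It treated the amide tail as remote, allowing only weak contacts from its hydrogen or carbonyl that might stabilise both ends a little. The forecaster reasoned that the cost lay in the weakly held alkene having to rotate and pyramidalise, and it expected a modest barrier with an early-to-middle saddle point. It expected Cu4-B3 to stretch only modestly, with boron still bridging as it began bonding to C6. It judged the step strongly downhill, trading a weak copper-boron bond and an alkene pi bond for a strong carbon-boron sigma bond and a copper-alkyl bond, with a further small gain from linear geometry at copper.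

What does the calculation give for the energy of the step? Barriers count from the first minimum, in gas-phase electronic energy. The step opens with a climb of 7.9 kcal/mol to the saddle point. A single initial conformer underlies the barrier. Counted from the start, the final form is 26.2 kcal/mol lower, leaving a barrier that comes to 34.1 kcal/mol for the way back.

Which contacts carry the change at the metal? Cu4-B3 moves from 2.04 Å in the starting form to 2.05 Å at the top of the barrier. At the top of the barrier Cu4-C6 comes to 1.98 Å; it is 2.02 Å in the starting form and 2.95 Å in the final form. Cu4-C2 passes from 2.12 Å in the starting form to 2.03 Å at the top of the barrier and to 1.97 Å in the final form. In the starting form Cu4-C1 is 1.98 Å, at the top of the barrier 1.91 Å, in the final form 1.94 Å.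

What happens between the carbons and at the new bond? C2-C6 comes to 1.48 Å at the top of the barrier, against 1.39 Å in the starting form and 1.54 Å in the final form. C6-B3 is 1.56 Å in the final form. No length is given for C6-B3 in the transition structure, where the method is less certain.

What of the amide arm? H7 sits on the amide nitrogen, and O5 belongs to the glycol ring on B3. H7···O5 runs from 3.9 Å through 3.4 Å at the top of the barrier to 2.3 Å.

How did the forecast fare? The guess for the barrier, 11.0 kcal/mol, came out 3.1 kcal/mol too high. The guess of -26.0 kcal/mol for the end minus the start came out 0.2 kcal/mol too high. For Cu4-B3 in the transition structure the guess came to 2.16 Å, 0.11 Å too long. The earlier and later steps of the cycle were left out.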